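A: The step as drawn is `CO[C:5](=[S:3])[O:9][c:2]1ccc(C2OCCO2)cc1>>CO[C:5]([S:3][c:2]1ccc(C2OCCO2)cc1)=[O:9]`. C2 is a ring carbon of the benzene ring and carries O9. Opposite C2 on that benzene ring sits a five-membered ring with two oxygens. O9 links C2 to C5, and C5 bears a methoxy group and a double bond to S3.

B: And on the right-hand side?

A: C2 now carries S3, and C5 bears O9 by a double bond. The methoxy group stays on C5. The step drawn here, read from left to right, is a 1,3 shift of an aryl group from oxygen to sulfur in O-aryl thiono compounds.

B: Then which bonds have to change?

A: C2-S3 forms and C2-O9 breaks. O9-C5 rises to a double bond, and C5-S3 drops to a single bond.

B: The drawing leaves the geometry of the crossing open. How long are the two bonds at C2 in the transition state?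

A: The optimised structure has lengths of 2.31 Å for C2-S3 and 1.85 Å for C2-O9 at the transition state. For scale, the two ends of the path have a C2-O9 distance of 1.39 Å at the reactant end of the path and a C2-S3 distance of 1.79 Å at the product end of the path.

B: How far has each bond come in terms of bond order?

A: Charges are IAO charges and bond orders are Wiberg bond orders in the IAO basis, at B3LYP-D3(BJ)/def2-SVP. The saddle point has a bond order of 0.52 for C2-S3 at the transition state and a bond order of 0.43 for C2-O9. C2-S3 stands at 51% of its change in bond order, and C2-O9 stands at 55% of its change in bond order. C2-O9 and C2-S3 are about equally far along at the transition state, and the saddle point is central.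

B: What about the two bonds to C5?

A: There the transition state has a bond order of 1.40 for O9-C5 at the transition state and a bond order of 1.29 for C5-S3.

B: Which of the two heteroatoms picks up charge on the way to the saddle point?

A: The calculation assigns -0.31 e on O9 at the reactant end of the path and -0.40 e on O9 at the transition state. For the other atom it assigns -0.19 e on S3 at the reactant end of the path and -0.06 e on S3 at the transition state.

B: Does the path pass through any intermediate, and what stretches in the imaginary mode?

A: The path has a single stage. The saddle point has a single imaginary frequency of 581i cm-1. C2-O9 makes up 74% of the stretching of the two forming and breaking bonds in the imaginary mode.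

B: How high is the climb?

A: The setting, unless another is named: electronic energy, PBE0-D3(BJ)/def2-TZVP//B3LYP-D3(BJ)/def2-SVP, the gas phase, with a barrier measured from the reactant at its lowest located minimum. The climb comes out as a 42.9 kcal/mol barrier above the reactant at its lowest located minimum, in electronic energy at PBE0-D3(BJ)/def2-TZVP//B3LYP-D3(BJ)/def2-SVP in the gas phase.

B: And where does the step end?

A: The step ends at a reaction energy of -15.4 kcal/mol between the reactant and the product, each at its lowest located minimum, in electronic energy at PBE0-D3(BJ)/def2-TZVP//B3LYP-D3(BJ)/def2-SVP in the gas phase.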